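`COC(=O)[c:4]1[n:2][n:9][cH:6][n:1][n:5]1.c1ccc([C:3]#[CH:10])nc1`

Question: which bonds change, in what sequence and over what barrier, when this six-membered ring takes up a terminal alkyne?

Answer: the ester group sits on ring carbon C4, while ring carbon C6 carries only a hydrogen. On the alkyne, the pyridyl ring sits on C3, and C10 is the terminal carbon with its hydrogen. The ring that bears the ester has six atoms, four of them nitrogen. C4 and C6 stand opposite each other, with N2 and N9 between them on one side and N1 and N5 on the other. The reaction as drawn is `COC(=O)[c:4]1[n:2][n:9][cH:6][n:1][n:5]1.c1ccc([C:3]#[CH:10])nc1>>COC(=O)[C@:4]12[N:2]=[N:9][C@H:6]([N:1]=[N:5]1)[CH:10]=[C:3]2c1ccccn1`. The step drawn here, read from left to right, is a Diels-Alder reaction of an azine with an alkyne. Two bonds form, C4-C3 and C6-C10. C3-C10 goes from a triple to a double bond, and N5-N1 and N2-N9 each gain double-bond character.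

The forecaster reasoned that the four ring nitrogens and the ester would lower the unoccupied orbital of the ring, and that the alkyne would donate into it. The forecaster judged the barrier from this pairing and from an alkyne's expected sluggishness. The forecaster reasoned that both bonds would form in one passage through a single transition state, since a stepwise route would place charge on carbon without adequate stabilization. The forecaster argued that the ester and the pyridyl ring would resist the C4-C3 contact, and that C6 and C10 would be the unencumbered and better-matched pair. C6-C10 should therefore change before C4-C3. The transition state should come early because the acceptor orbital should lie so low and the ring closure should run strongly downhill.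

Here the level is B3LYP-D3(BJ)/def2-SVP in the gas phase, energies are told in electronic energy and a barrier is measured from the complex of the two partners, save where something else is named. The bond orders are of Wiberg's kind, in the IAO basis and the charges are IAO charges. The two contacts to watch are C4-C3 and C6-C10. Once 2% of the stretch of the path in which the bonds change lies behind, the electronic energy at B3LYP-D3(BJ)/def2-SVP in the gas phase has come to 9.1 kcal/mol above the complex of the two partners; C4-C3 measures 2.79 Å (bond order 0.04), C6-C10 measures 2.50 Å (0.08).

Where does the transition state lie? 34% of the stretch of the path in which the bonds change lies before the transition state. The blind forecast that the transition state would be early holds: at the transition state the two forming bonds stand, on average, at 29% of their change in bond order; under 40% counts as early and over 60% as late, so it is early; the per cent of the stretch measures something else, the place on the way.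

How high is the barrier? The calculation arrives at a barrier that comes to 21.7 kcal/mol above the complex of the two partners, in electronic energy at ωB97M-V/def2-TZVP//B3LYP-D3(BJ)/def2-SVP in the gas phase. Beside it stands a barrier that comes to 17.7 kcal/mol above the complex of the two partners, in electronic energy at B3LYP-D3(BJ)/def2-SVP in the gas phase. The blind forecast of 17.0 kcal/mol for the barrier in electronic energy above the complex of the two partners at B3LYP-D3(BJ)/def2-SVP in the gas phase lies 0.7 kcal/mol under the calculated value and counts as a hit.

Do C4-C3 and C6-C10 change together or one after the other? The blind forecast that C6-C10 would change before C4-C3 along the path holds: along the path C6-C10 changes before C4-C3. At the transition state, C6-C10 is further along than C4-C3. On the stretch itself, C6-C10 is half changed at 40% of the stretch of the path in which the bonds change, while C4-C3 is half changed at 66% of that stretch. As for the shape of the path, the blind forecast that the path would run in one stage holds: the path runs in one stage.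

The bond to look at next is C4-C3, beside C6-C10. Once 97% of the stretch of the path in which the bonds change lies behind, the electronic energy at B3LYP-D3(BJ)/def2-SVP in the gas phase has come to 23.6 kcal/mol below the complex of the two partners; C4-C3 measures 1.62 Å (bond order 0.91), C6-C10 measures 1.51 Å (1.01). The path goes on beyond the point at 97% of that stretch: the energy there is still 10.8 kcal/mol above the minimum at the product end of the path. The step has a reaction energy of -34.4 kcal/mol between the minima at the two ends of the path, in electronic energy at B3LYP-D3(BJ)/def2-SVP in the gas phase.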